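Bonds to make and break in `c1ccc(CS[C:9]([O:1][CH2:4][CH:7]=[CH2:2])=[S:8])cc1>>c1ccc(CS[C:9](=[O:1])[S:8][CH2:2][CH:7]=[CH2:4])cc1`: S8-C2 forms and O1-C4 breaks. The starting molecule is a xanthate with C9 as its centre: S8 sits on it by a double bond, O1 by a single bond, and a third neighbour, an unlabelled sulfur, also by a single bond. That unlabelled sulfur carries a benzyl group, a methylene on an unsubstituted phenyl ring. O1 carries the allyl chain: methylene C4, then C7 with its one hydrogen, then the terminal methylene C2, drawn with a single bond from C4 to C7 and a double bond from C7 to C2. Note to self: S8, C9, O1, C4, C7 and C2 are the six reacting atoms, and at the transition state they form a ring, shape boat. In the same step C9-O1 rises to a double bond, S8-C9 drops to a single bond, C4-C7 rises to a double bond and C7-C2 drops to a single bond. New in the product: C9 is a carbonyl carbon between two sulfurs, S8 bears the allyl chain through C2, and C4 is now the terminal methylene.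

We have computed 33 reactions of this reaction's class ourselves and counted them into a card (the numbers of one class's reactions, counted together); as drawn, each of them is a [3,3] rearrangement of an O-allylic thiono compound to the S-allylic thiolo compound, drawn as one step; all of them start from an O-allyl xanthate whose allyl part bears no group; where a reaction has more than one path, the card counts the one that passes through a boat-shaped saddle point. All energies here are electronic, at ωB97M-V/def2-TZVP//B3LYP-D3(BJ)/def2-SVP in the gas phase, and a barrier is measured from the minimum at the reactant end of the path. From 27.8 kcal/mol to 31.2 kcal/mol run the middle eight tenths of the card's barriers; the median of all is 30.0 kcal/mol. Estimating each member by the median of all the others gives a mean absolute error of 1.2 kcal/mol, and 85% of the members come out within two kcal/mol. The card's estimate for this reaction, made without it, comes to 30.0 kcal/mol. This reaction's barrier from the calculation itself is 28.5 kcal/mol. The range of eight in ten of the card's barriers has this one inside it. The estimate came out 1.5 kcal/mol too high, a miss about as large as the card's mean error of 1.2 kcal/mol. At the saddle point, S8-C2: between 2.58 Å and 2.69 Å in eight of ten of the card's reactions, 2.60 Å by the card's estimate, 2.67 Å in the calculation; O1-C4: between 1.90 Å and 1.93 Å in eight of ten of the card's reactions, 1.90 Å by the card's estimate, 1.92 Å in the calculation.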